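`CC[C:7]#[N+:8][N-:5][C:3](OC)=[O:2]>>CC[c:7]1[n:8][n:5][c:3](OC)[o:2]1`

`CO[C:3](=[O:2])[N-:5][N+:8]#[C:7]c1ccc(C(F)(F)F)cc1>>CO[c:3]1[o:2][c:7](-c2ccc(C(F)(F)F)cc2)[n:8][n:5]1`

One class holds both reactions shown: taken from left to right as drawn, either one is a ring closure of an N-acyl nitrile imine to a 1,3,4-oxadiazole.

The ethyl member and the 4-(trifluoromethyl)phenyl member share one reacting framework: an open chain of five atoms runs from C7 through N8 and N5 to C3 and ends at O2, and C3 carries a methoxy group. On the left-hand side of each reaction stands this open chain, with a positive formal charge on N8, a negative formal charge on N5 and a triple bond between C7 and N8. On the right-hand side stands a neutral five-membered ring built from those five atoms, with two nitrogens, two carbons and one oxygen. The new bond is C7-O2, which closes the ring, and no bond is broken. With the ring written in alternating single and double bonds, C7-N8 is a double bond, N5-C3 rises to a double bond and C3-O2 drops to a single bond.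

The changed group sits on C7, an atom whose bonds change, on both sides of each reaction. In the ethyl member it is an ethyl group, bonded to C7 through its methylene carbon. In the 4-(trifluoromethyl)phenyl member it is a benzene ring, bonded to C7 through one ring carbon, which therefore stands next to C7. Its trifluoromethyl group stands further off, on the benzene carbon opposite that bond.

Lower means more negative or less positive, and a lower member is named only where the two differ by more than 1.0 kcal/mol; neither kind of energy has structures of its own: structures and harmonic frequencies are those of B3LYP-D3(BJ)/def2-SVP; neither the level nor the medium changes: each number is a reaction energy at B3LYP-D3(BJ)/def2-SVP in the gas phase; both reaction energies are defined alike: the difference between the reactant and the product, each at its lowest located minimum, with the left-hand side subtracted; free energy is meant at 298.15 K, with each molecule as an ideal gas at 1 atm.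

In electronic energy the reaction energy of the ethyl member is -21.9 kcal/mol and that of the 4-(trifluoromethyl)phenyl member -24.8 kcal/mol; the two differ by 2.9 kcal/mol, with the 4-(trifluoromethyl)phenyl member the lower.

The ethyl member has a reaction energy of -17.6 kcal/mol in free energy, the 4-(trifluoromethyl)phenyl member one of -21.0 kcal/mol; the difference comes to 3.4 kcal/mol, and the lower value belongs to the 4-(trifluoromethyl)phenyl member.

The difference, the 4-(trifluoromethyl)phenyl member's reaction energy less the ethyl member's, is itself a reaction energy: that of a formal exchange, the 4-(trifluoromethyl)phenyl member's reaction run forwards and the ethyl member's run backwards.

Between electronic energy and free energy the shifts in reaction energy are +4.3 kcal/mol for the ethyl member, +3.8 kcal/mol for the 4-(trifluoromethyl)phenyl member; the difference between the two changes by 0.5 kcal/mol, from -2.9 kcal/mol to -3.4 kcal/mol.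

The count for this class covers 56 pairs built from 53 reactions: the median sizes are 3.7 kcal/mol for the shift of a reaction energy and 0.3 kcal/mol for the change of a difference; in eight pairs out of ten the change stays at 0.7 kcal/mol or less; for the 30 pairs that can be ranked in electronic energy, the ranking in free energy is the same in 29, reversed in none and too close to call in 1; that count includes this pair.

Given a further pair from this class, take the difference as it stands in electronic energy and use that value in free energy: eight pairs out of ten stay within 0.7 kcal/mol; the ranking is kept in 29 of 30 ranked pairs; the 0.3 kcal/mol of a difference compares with 3.7 kcal/mol for a reaction energy on its own: at least double; what is measured is the change of the kind of energy, not the error of the harmonic treatment.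

For this pair the rule is off by 0.5 kcal/mol, a miss within the 0.7 kcal/mol that covers eight pairs in ten; in electronic energy as in free energy, the lower reaction energy belongs to the 4-(trifluoromethyl)phenyl member.

How often such an estimate holds was counted on some computed cases of the class; for further cases it may hold less often.

With the geometries unchanged, a better level, ωB97M-V/def2-TZVP, gives electronic reaction energies of -29.8 kcal/mol for the ethyl member and -34.9 kcal/mol for the 4-(trifluoromethyl)phenyl member.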